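`O=[C:6]1[CH:1]=[CH:5][C@@:3]1(F)C(F)(F)F`

Before I trust any number I want to know what sits on the ring. The left of the drawing is a small ring of four carbons with a ketone in it. The carbonyl carbon is C6. Right next to it stands C3, which carries a fluorine and a trifluoromethyl group and no hydrogen. C3 is also a stereocentre. On the other side of the carbonyl, C1 and C5 each carry one hydrogen and are joined by the ring double bond. So all the fluorine in the molecule sits on or next to C3, and C3 is bonded directly to the carbonyl carbon.

The step as drawn is `O=[C:6]1[CH:1]=[CH:5][C@@:3]1(F)C(F)(F)F>>O=[C:6]=[CH:1]/[CH:5]=[C:3](/F)C(F)(F)F`. As drawn, from left to right, this step is an electrocyclic ring opening of a cyclobutenone to a vinylketene.

Reading across the arrow, the ring is gone and its four atoms stand in an open chain. C6-C3 breaks, and it is the one bond that breaks. C6-C1 rises to a double bond, which gives the ketene end with the oxygen. C5-C3 rises to a double bond as well. C1-C5 drops to a single bond. No other molecule takes part.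

What would one expect from the structures alone? The forecaster reasoned that the rupture of C6-C3 and the rehybridisation of C3 and C6 should be coupled continuously. The forecaster concluded that the path should run in one smooth stage with no intermediate. The forecaster pictured the trifluoromethyl group turning inward toward C1 on this path, and it thought that this would cost energy at the transition state. It reasoned, mistakenly, that a fluorine turned outward would give up the help of its lone pairs, when in fact turning outward is what lets them help such a ring opening. It argued that opening the small ring should hold the barrier down, and that the ring bond to such a fluorinated carbon should be weak. The forecaster concluded, partly from its mistaken premise about the lone pairs, that the costs at C3 should outweigh this relief. The forecaster judged that the energies of reactant and product should be close to balanced, and it inferred that the transition state should be central.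

Now the path itself, from the ring end onward. For everything below, barriers are counted from the minimum at the reactant end of the path; unless something else is named they are given in electronic energy, in the gas phase, at B3LYP-D3(BJ)/def2-SVP. For the bonds, the bond orders are of Wiberg's kind, in the IAO basis and the charges are IAO charges.

The bond to watch is C6-C3, the one that breaks. I start close to the ring end of the path and ask how long that bond is and where the energy stands. 5% into the stretch of the path in which the bonds change, the electronic energy at B3LYP-D3(BJ)/def2-SVP in the gas phase stands at 4.1 kcal/mol above the minimum at the reactant end of the path; C6-C3 is 1.67 Å long (bond order 0.81).

Next question: at what point of the path does this bond pass the middle of its change? C6-C3 reaches half of its change at 61% of the stretch of the path in which the bonds change.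

Where does the transition state lie? The transition state lies at 70% of that stretch. That is the geometry I most want to look at, and the ring bond is the thing to read there. 70% into the stretch of the path in which the bonds change, the electronic energy at B3LYP-D3(BJ)/def2-SVP in the gas phase stands at 22.6 kcal/mol above the minimum at the reactant end of the path; C6-C3 is 2.17 Å long (bond order 0.35). The point at 70% of that stretch is not the path's end: its energy stands 27.9 kcal/mol above the minimum at the product end of the path. The calculation gives a -5.3 kcal/mol reaction energy in electronic energy between the minima at the two ends of the path at B3LYP-D3(BJ)/def2-SVP in the gas phase.

How high is the climb, then? The climb comes out as a barrier of 22.6 kcal/mol in electronic energy above the minimum at the reactant end of the path at B3LYP-D3(BJ)/def2-SVP in the gas phase. Beside it stands a barrier of 26.4 kcal/mol in electronic energy above the minimum at the reactant end of the path at ωB97M-V/def2-TZVP//B3LYP-D3(BJ)/def2-SVP in the gas phase.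

The blind forecast of 33.0 kcal/mol for the barrier in electronic energy above the minimum at the reactant end of the path at B3LYP-D3(BJ)/def2-SVP in the gas phase was 10.4 kcal/mol too high. On where the saddle lies, the blind forecast that the transition state would be central does not hold: judged by how far the bond changes have come, the transition state is late. As for the shape of the path, the forecast that the path would run in one stage holds: the path has a single stage.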